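The forecaster thought at once of a sigmatropic shift of a diene whose two alkene ends could reach each other. The structures allow that reading. The reactant `C[C@@:4](c1ncco1)([CH2:5][CH:6]=[CH2:3])[CH:1]=[CH2:2]` carries at C4 a methyl group, an oxazolyl ring, a vinyl group made of C1 and C2, and an allyl chain that runs from C5 through C6 to C3. In the product `C/[C:4](c1ncco1)=[CH:1]/[CH2:2][CH2:3][CH:6]=[CH2:5]` the C5-C4 bond is broken and a new bond C3-C2 has formed. The C4-C1 bond rises to a double bond, and so does C6-C5. The bonds C1-C2 and C3-C6 each drop to a single bond. The six reacting atoms form a ring at the transition state, and the path treated here is the chair.

The forecaster reasoned from the substituents at C4. It reasoned that the product would profit from a trisubstituted alkene conjugated with the oxazolyl ring, so that the step should release free energy. From this release the forecaster inferred that the saddle point should come early on the path, and that the barrier should lie below the value of an unsubstituted hexadiene. The forecaster argued further that the oxazolyl ring could delocalise radical character arising at C4 as C5-C4 opens. The breaking bond was therefore expected to be notably stretched at the saddle point, and the forming bond was expected to be still fairly long there. Of the two distances, the forecaster guessed the breaking one to be the longer.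

Geometry comes before energy in what follows. According to the calculation, the path has a single stage. At one end of that path stands a C5-C4 distance of 1.56 Å at the reactant end of the path, and at the other end stands a C3-C2 distance of 1.55 Å at the product end of the path. The optimised saddle point has a C3-C2 distance of 2.24 Å at the transition state. For this forming bond, the forecast of 2.10 Å for C3-C2 was 0.14 Å too short, which counts as a hit. The bond to the quaternary carbon appears with a C5-C4 distance of 2.16 Å. The forecast of 2.25 Å for C5-C4 was 0.09 Å too long, which counts as a hit. Set side by side, C3-C2 at the transition state, 2.24 Å, is longer than C5-C4, 2.16 Å. The forecaster's guess that the breaking bond would be the longer of the two does not hold.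

Distances are one way to locate a saddle point on its path; bond orders are another. A convention is needed for them: charges are IAO charges and bond orders are Wiberg bond orders in the IAO basis, at B3LYP-D3(BJ)/def2-SVP. The two bonds that are made and broken show a C3-C2 bond order of 0.36 at the transition state and a C5-C4 bond order of 0.41. The two bonds on their way to double bonds have a C6-C5 bond order of 1.42 and a C4-C1 bond order of 1.32, while the two original alkene bonds stand at a C3-C6 bond order of 1.51 and a C1-C2 bond order of 1.54. Expressed as progress, C3-C2 has made 37% of its change in bond order, and C5-C4 has made 57% of its change in bond order. The analysis also yields a synchronicity of 0.79 at the transition state. In the same measure, on average the two forming and breaking bonds stand at 47% of their change in bond order at the transition state. As to where the saddle point lies on the path, the blind forecast that the transition state would be early does not hold: the saddle point is central.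

The charges on the four atoms of the two changing sigma bonds can be followed from the reactant. The terminal carbon of the allyl chain goes from a charge of -0.30 e on C3 at the reactant end of the path to a charge of -0.25 e on C3 at the transition state. Its partner in the new bond goes from a charge of -0.29 e on C2 at the reactant end of the path to a charge of -0.26 e on C2 at the transition state. The quaternary carbon has a charge of 0.03 e on C4 at the reactant end of the path and then a charge of 0.01 e on C4 at the transition state.

The energies remain, and they need a convention too: barriers are counted from the reactant at its lowest located minimum; unless something else is named they are given in free energy (low modes after Grimme, 1 M), in the gas phase, at ωB97M-V/def2-TZVP//B3LYP-D3(BJ)/def2-SVP. Between the two sides the calculation finds a reaction energy of -3.4 kcal/mol in free energy (low modes after Grimme, 1 M) between the separate, relaxed molecules of the two sides at ωB97M-V/def2-TZVP//B3LYP-D3(BJ)/def2-SVP in the gas phase. The medium was tested with continuum models: going from the gas phase to the SMD (solvation model based on density) continuum model of toluene at B3LYP-D3(BJ)/def2-SVP, in electronic energy, moves the barrier, counted from the reactant at its lowest located minimum, by 0.3 kcal/mol, which counts as about the same. For the polar medium, going from the gas phase to the SMD (solvation model based on density) continuum model of acetonitrile at B3LYP-D3(BJ)/def2-SVP, in electronic energy, moves the barrier, counted from the reactant at its lowest located minimum, by 0.3 kcal/mol, which counts as about the same. The choice of functional was tested as well, and the geometry level itself returns a 26.9 kcal/mol barrier in free energy (low modes after Grimme, 1 M) above the reactant at its lowest located minimum at B3LYP-D3(BJ)/def2-SVP in the gas phase. One range-separated functional gives a 35.8 kcal/mol barrier in free energy (low modes after Grimme, 1 M) above the reactant at its lowest located minimum at ωB97X-D/def2-TZVP//B3LYP-D3(BJ)/def2-SVP in the gas phase. The reference treatment leads to a 35.9 kcal/mol barrier in free energy (low modes after Grimme, 1 M) above the reactant at its lowest located minimum at ωB97M-V/def2-TZVP//B3LYP-D3(BJ)/def2-SVP in the gas phase. Against that value, the blind forecast of 28.5 kcal/mol for the barrier in free energy (low modes after Grimme, 1 M) above the reactant at its lowest located minimum at ωB97M-V/def2-TZVP//B3LYP-D3(BJ)/def2-SVP in the gas phase was 7.4 kcal/mol too low.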